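Start with the groups on the reacting atoms of `[CH:4]#[N+:2][NH-:3]`. C4 is a carbon end with one hydrogen, tied by a triple bond to N2. N2 is the central atom and carries the formal positive charge. N3 is the other end, with one hydrogen and the formal negative charge. No substituent stands on any of the three.

The other molecule, `COC(=O)C[C:6](C)=[CH2:1]`, has two unlike ends to its double bond. C1 is a bare methylene with two hydrogens. C6 bears a methyl group and a methylene arm. The ester group hangs on that arm and stands on no atom of the double bond.

Which bonds can form? Each end of the chain of C4, N2 and N3 must take one carbon of the double bond, and there are two ways to do it. The path named substituted carbon at nitrogen runs `[CH:4]#[N+:2][NH-:3].COC(=O)C[C:6](C)=[CH2:1]>>COC(=O)C[C@:6]1(C)[NH:3][N:2]=[CH:4][CH2:1]1`. Here C4-C1 forms and N3-C6 forms. The path named substituted carbon at carbon runs `[CH:4]#[N+:2][NH-:3].COC(=O)C[C:6](C)=[CH2:1]>>COC(=O)C[C@:6]1(C)[CH:4]=[N:2][NH:3][CH2:1]1`. Here C4-C6 forms and N3-C1 forms. Each product is a five-membered ring in which C4 and N2 are joined by a double bond, C1-C6 has dropped to a single bond and C6 carries the methyl group and the ester arm.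

What would one expect from the structures alone? The forecaster reasoned that the highest occupied orbital would sit mainly on C4. It reasoned that the alkene would have its larger unoccupied lobe on C1. The forecaster expected that C4 should pair with C1 and that N3 would go to C6. It argued that the carbon-carbon bond would go best to the bare methylene C1. It argued that the looser nitrogen-carbon bond could tolerate the carbon with the methyl group and the ester arm. The forecaster expected that the substituted carbon at nitrogen path would have the lower barrier. It judged that a clear gap would separate the two paths.

The level is ωB97M-V/def2-TZVP//B3LYP-D3(BJ)/def2-SVP in the gas phase, the energies are given in electronic energy and a barrier is counted from the separated molecules, unless something else is named. Now the two barriers. The blind forecast that the substituted carbon at nitrogen path would have the lower barrier holds: the barrier in electronic energy above the separated molecules at ωB97M-V/def2-TZVP//B3LYP-D3(BJ)/def2-SVP in the gas phase on the substituted carbon at nitrogen path, 7.3 kcal/mol, is lower than that on the substituted carbon at carbon path, 9.9 kcal/mol. As for the margin, the blind forecast of 2.5 kcal/mol for the gap by which the substituted carbon at nitrogen path would lie below the other, both barriers taken in electronic energy above the separated molecules at ωB97M-V/def2-TZVP//B3LYP-D3(BJ)/def2-SVP in the gas phase, came out 0.1 kcal/mol too small, which counts as a hit.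

Where does that leave the two paths? The substituted carbon at nitrogen path is favoured over the substituted carbon at carbon path, of the paths computed. In the calculation, the barrier in electronic energy above the separated molecules at ωB97M-V/def2-TZVP//B3LYP-D3(BJ)/def2-SVP in the gas phase of the substituted carbon at carbon path lies 2.6 kcal/mol above that of the substituted carbon at nitrogen path.

What do the two saddle points look like? In each, the reacting atoms form a ring of five atoms. The optimised structures have lengths of 2.28 Å for C4-C1 and 2.50 Å for N3-C6 at the transition state of the substituted carbon at nitrogen path, beside lengths of 2.35 Å for C4-C6 and 2.32 Å for N3-C1 at the transition state of the substituted carbon at carbon path.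

Bond orders are Wiberg bond orders in the IAO basis, at B3LYP-D3(BJ)/def2-SVP. With that measure, how far have the forming bonds come at the two saddle points? The mean share of their change in bond order that the two forming bonds have made at the transition state of the substituted carbon at nitrogen path, 23%, and that at the transition state of the substituted carbon at carbon path, 27%, are about the same. Along the computed paths, the transition state is early in both paths.

Do the two forming bonds of a path keep step with each other? The synchronicity at the transition state of the substituted carbon at carbon path, 0.99, is larger than that at the transition state of the substituted carbon at nitrogen path, 0.83. N3-C1 and C4-C6 are about equally far along at the transition state of the substituted carbon at carbon path.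

How do the two products compare in energy? The reaction energy in electronic energy between the separate, relaxed molecules of the two sides at ωB97M-V/def2-TZVP//B3LYP-D3(BJ)/def2-SVP in the gas phase on the substituted carbon at carbon path, -66.7 kcal/mol, is higher than that on the substituted carbon at nitrogen path, -70.8 kcal/mol.

A second reading of the two barriers remains. The barrier in electronic energy above the separated molecules at B3LYP-D3(BJ)/def2-SVP in the gas phase on the substituted carbon at carbon path, 5.9 kcal/mol, is higher than that on the substituted carbon at nitrogen path, 2.9 kcal/mol.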